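On seeing the two structures, the forecaster thought of a four-centre exchange in which everything would happen in one motion. The reaction is `C=[C:9]=[C:7]=C.C[C:1](=O)[NH2:5]>>C=[C:9]([C:7](=C)[NH2:5])[C:1](C)=O`. As drawn, C1-C9 forms, N5-C7 forms and C1-N5 breaks, and every atom of the two reactants is found again in the product `C=[C:7]([NH2:5])[C:9](=C)[C:1](C)=O`. To fix the names, partner A is `C[C:1]([NH2:5])=O`, which bears C1 and N5, and partner B is `C=[C:9]=[C:7]=C`, which bears C7 and C9.

What would such an exchange cost? The forecaster reasoned that the nitrogen lone pair is shared with the carbonyl group and that this sharing would have to be given up as the nitrogen moves across. It also argued that the small cyclic arrangement should allow only poor overlap between the pi bond of the cumulene and the sigma bond being cut. The forecaster expected the product to lie below the reactants in energy, and it thought that this would take something off the barrier while the penalty of the four-centre arrangement should remain.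

What would the saddle point look like? The forecaster pictured the carbonyl carbon as the electrophilic end and expected its new bond to carbon to run in front of the nitrogen transfer. The amide bond should then be stretched yet still present, and the new bond to nitrogen should still be long. With both partial bonds pictured about midway between bonded and nonbonded, the forecaster concluded that the transition state would be central.

Now to the calculation, beginning with the geometry. The reacting atoms C1, N5, C7 and C9 form a ring of four atoms at the transition state. In that optimised structure the new contact from nitrogen to the cumulene shows an N5-C7 distance of 2.10 Å at the transition state, against an N5-C7 distance of 1.40 Å at the product end of the path. On this length, the blind forecast of 2.05 Å for N5-C7 at the transition state was 0.05 Å too short, which counts as a hit.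

How far has the amide bond opened? It starts from a C1-N5 distance of 1.37 Å at the reactant end of the path, and the saddle point has a C1-N5 distance of 1.53 Å at the transition state. The forecast of 1.90 Å for C1-N5 was 0.37 Å too long.

The third bond of the ring is the one between the two carbon atoms. The computed structure has a C1-C9 distance of 1.83 Å, on the way to a C1-C9 distance of 1.52 Å at the product end of the path.

What does the exchange cost? A convention comes in here: the level is ωB97M-V/def2-TZVP//B3LYP-D3(BJ)/def2-SVP in the gas phase and the energies are given in electronic energy, unless something else is named; a barrier is counted from the complex of the two partners. The splitting of the barrier above the separated molecules is a good place to start, and there the 32.4 kcal/mol of electronic energy to distort partner A, the 19.2 kcal/mol of electronic energy to distort partner B and the electronic interaction energy of -1.6 kcal/mol between them add up to the barrier of 50.0 kcal/mol in electronic energy above the separated molecules at B3LYP-D3(BJ)/def2-SVP in the gas phase. Between the two partners, the electronic distortion energy of partner A at B3LYP-D3(BJ)/def2-SVP in the gas phase, 32.4 kcal/mol, is larger than that of partner B, 19.2 kcal/mol. The end of the path is reached with a reaction energy in electronic energy between the minima at the two ends of the path at ωB97M-V/def2-TZVP//B3LYP-D3(BJ)/def2-SVP in the gas phase that comes to -29.1 kcal/mol. From the complex, the calculation finds a barrier in electronic energy above the complex of the two partners at ωB97M-V/def2-TZVP//B3LYP-D3(BJ)/def2-SVP in the gas phase that comes to 58.1 kcal/mol. For this height, the blind forecast of 48.0 kcal/mol for the barrier in electronic energy above the complex of the two partners at ωB97M-V/def2-TZVP//B3LYP-D3(BJ)/def2-SVP in the gas phase was 10.1 kcal/mol too low.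

Where on the path does the saddle point stand? A second convention is needed for that question: bond orders are Wiberg bond orders in the IAO basis and charges are IAO charges, at B3LYP-D3(BJ)/def2-SVP. Bond by bond, C1-C9 stands at 52% of its change in bond order at the transition state, while N5-C7 stands at 30% of its change in bond order and C1-N5 stands at 30% of its change in bond order. Over the whole ring, the three forming and breaking bonds have made 37% of their change in bond order on average. As to the position, the blind forecast that the transition state would be central does not hold: the saddle point is early.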